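`CCC/C(C)=[C:9]1/[CH2:1][C:3](=O)[O:5]1`

The bonds to be made and broken lie among C1, C3, O5 and C9, the labelled atoms of the reaction `CCC/C(C)=[C:9]1/[CH2:1][C:3](=O)[O:5]1>>CCCC(C)=[C:9]=[CH2:1].O=[C:3]=[O:5]`. As drawn, from left to right, this step is a loss of carbon dioxide from a 4-alkylidene beta-lactone to an allene. The reactant is a four-membered lactone whose ring runs through C9, C1, C3 and O5. C1 is a methylene carbon with two hydrogens, set between C9 and C3. C3 is the carbonyl carbon of the ring and bears a carbonyl oxygen beside the ring oxygen O5. C9 is bonded to O5 and C1, and it stands in an exocyclic double bond to a carbon that carries a methyl group and a propyl group and no hydrogen. Two bonds break: C1-C3 and O5-C9. C3 departs with O5 and the carbonyl oxygen as carbon dioxide, `O=[C:3]=[O:5]`, in which C3-O5 rises to a double bond. C1-C9 rises to a double bond in the hydrocarbon `[CH2:1]=[C:9]=C(C)CCC`, where C9 now bears two double bonds and C1 is a methylene end. Counted from the reactant at its lowest located minimum: electronic energies, gas phase, geometries from B3LYP-D3(BJ)/def2-SVP throughout. -0.9 kcal/mol: by so much this step's barrier moves from M06-2X/def2-TZVP, 49.4 kcal/mol, to ωB97M-V/def2-TZVP, 48.5 kcal/mol. The 60 steps of its class computed alike show -1.1 kcal/mol in the median for that change, eight of ten between -1.4 kcal/mol and -0.7 kcal/mol: this step lies inside that span. To estimate the barrier at ωB97M-V/def2-TZVP of a next step computed alike, take its barrier at M06-2X/def2-TZVP, add the median of the class and keep 0.4 kcal/mol as allowance; eight of ten or more of the counted steps lay inside. If nothing is added, this step's barrier at M06-2X/def2-TZVP is 0.9 kcal/mol off the one at ωB97M-V/def2-TZVP; adding the median gives 48.3 kcal/mol and leaves 0.2 kcal/mol: within the allowance. This step belongs to the 60 steps counted.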